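`C1COC([N+:1](=[CH2:8])[CH-:9]/[CH:3]=[CH:4]\[CH3:7])O1`

B: When H7 crosses from C7 to C8, where between reactant and product does the transition state catch it?

A: Start from the drawing: `C1COC([N+:1](=[CH2:8])[CH-:9]/[CH:3]=[CH:4]\[CH3:7])O1>>C1COC([N:1]([CH3:8])/[CH:9]=[CH:3]\[CH:4]=[CH2:7])O1`.

A: As drawn, from left to right, this step is a [1,6] shift of hydrogen from a methyl group, cis to the dipole on the far carbon of the vinyl group, to the methylene end of a vinyl azomethine ylide, giving an N-methyl-1-aminodiene.

B: Which bonds have to change, and what sits around them?

A: H7-C7 breaks and H7-C8 forms. C7 is the methyl carbon on C4, and C8 is the methylene carbon on N1. N1 also bears C9, which connects through C3 and C4 to C7. A five-membered ring with two oxygens hangs on the nitrogen. In the drawn reactant, N1 carries a formal plus charge and C9 a formal minus charge, and the product has no formal charges. C7-C4 rises to a double bond, C3-C9 rises to a double bond, C4-C3 drops to a single bond and N1-C8 drops to a single bond.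

B: So what does the saddle point look like?

A: The optimised structure has a single imaginary frequency of 743i cm-1, with H7-C8 at 1.57 Å and H7-C7 at 1.24 Å at the transition state. Set beside these are H7-C7 at 1.12 Å at the reactant end of the path and H7-C8 at 1.10 Å at the product end of the path.

B: Lengths of two different bonds are hard to compare. How far has each one come?

A: By bond order is meant the Wiberg bond order in the IAO basis, by charge the IAO charge, at B3LYP-D3(BJ)/def2-SVP. H7-C8 has made 28% of its change in bond order at the transition state, and H7-C7 has made 29% of its change in bond order. At the transition state, H7-C7 and H7-C8 are about equally far along. The calculation assigns a synchronicity of 0.98 at the transition state. This is an early transition state, and along the path the bonds change in one stage.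

B: What about the carbon frame and the nitrogen?

A: The same structure has C7-C4 with a bond order of 1.26 at the transition state and C3-C9 with a bond order of 1.39. Next to them stand C4-C3 with a bond order of 1.50 and N1-C8 with a bond order of 1.25.

B: What charge does the migrating hydrogen carry on its way across?

A: The computed values are H7 with a charge of 0.13 e at the reactant end of the path and H7 with a charge of 0.13 e at the transition state. The receiving carbon appears as C8 with a charge of -0.33 e at the reactant end of the path and C8 with a charge of -0.30 e at the transition state.

B: How high is the climb, and where does the step end?

A: What follows is electronic energy at ωB97M-V/def2-TZVP on geometries from B3LYP-D3(BJ)/def2-SVP in the gas phase, with each barrier counted from the minimum at the reactant end of the path, wherever nothing else is named. The calculation gives a 4.7 kcal/mol barrier at ωB97M-V/def2-TZVP//B3LYP-D3(BJ)/def2-SVP in the gas phase, in electronic energy, above the minimum at the reactant end of the path. The profile closes with a reaction energy of -29.6 kcal/mol at ωB97M-V/def2-TZVP//B3LYP-D3(BJ)/def2-SVP in the gas phase, in electronic energy, between the minima at the two ends of the path.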